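On seeing `C=[C:5]1O[C:8](O)=[CH:9][N:3]1N>>C=[C:5]1O[C:8]1(O)/[CH:9]=[N:3]/N`, the forecaster thought of a ring contraction. The reactant `C=[C:5]1O[C:8](O)=[CH:9][N:3]1N` is a five-membered ring of C5, the ring oxygen, C8, C9 and N3. C5 carries an exocyclic methylene group, C8 carries a hydroxyl group and N3 carries an amino group. C8 and C9 share the double bond of the ring. In the product `C=[C:5]1O[C:8]1(O)/[CH:9]=[N:3]/N` the ring has three members, namely C5, the oxygen and C8, and the chain of C9 and N3 hangs from C8. The new bond C8-C5 forms, N3-C5 breaks, N3-C9 rises to a double bond and C8-C9 drops to a single bond, all in the same step.

The forecaster pictured a unimolecular shift of C5 from N3 to C8 across the three-atom unit of N3, C9 and C8. It reasoned that C5 should pass over the two ends of that unit with both partial bonds long. It thought the hydroxyl group and the amino group would lend some help to a polarized transition state. The forecaster judged such a shift orbitally awkward. It argued that trading a five-membered ring for a three-membered one should cost energy. The forecaster concluded that the barrier should be hard to climb. It reasoned that a step uphill in energy should have a transition state resembling its product. The transition state was thus expected to be late, with the forming bond already fairly short and the breaking bond well extended. Then the forecaster guessed a value for the barrier and for the lengths of C8-C5 and N3-C5.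

For the energies, unless something else is named, an energy here is an electronic energy at ωB97M-V/def2-TZVP on geometries from B3LYP-D3(BJ)/def2-SVP in the gas phase, and a barrier is counted from the minimum at the reactant end of the path. The calculation yields a reaction energy in electronic energy between the minima at the two ends of the path at ωB97M-V/def2-TZVP//B3LYP-D3(BJ)/def2-SVP in the gas phase that comes to 20.1 kcal/mol. The climb to the saddle point comes out as a 75.8 kcal/mol barrier in electronic energy above the minimum at the reactant end of the path at ωB97M-V/def2-TZVP//B3LYP-D3(BJ)/def2-SVP in the gas phase. The blind forecast of 45.0 kcal/mol for the barrier in electronic energy above the minimum at the reactant end of the path at ωB97M-V/def2-TZVP//B3LYP-D3(BJ)/def2-SVP in the gas phase was 30.8 kcal/mol too low. The optimised saddle point has a single imaginary frequency of 573i cm-1. The path has a single stage.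

The distances come next. The product carries C8-C5 at 1.44 Å at the product end of the path. The path passes through C8-C5 at 1.87 Å at the transition state. The forecast of 1.90 Å for C8-C5 was 0.03 Å too long, which counts as a hit. The breaking bond starts from N3-C5 at 1.39 Å at the reactant end of the path. The path then passes through N3-C5 at 2.19 Å at the transition state. The forecast of 2.10 Å for N3-C5 was 0.09 Å too short, which counts as a hit.

For the electronic quantities, bond orders are Wiberg bond orders in the IAO basis and charges are IAO charges, at B3LYP-D3(BJ)/def2-SVP. The bonds that form and break carry a bond order of 0.41 for C8-C5 at the transition state and a bond order of 0.32 for N3-C5. The two bonds between N3, C9 and C8 carry a bond order of 1.47 for N3-C9 and a bond order of 1.30 for C8-C9. Along the climb the path runs from a charge of 0.28 e on C5 at the reactant end of the path to a charge of 0.15 e on C5 at the transition state. For the ring nitrogen the pair is a charge of -0.07 e on N3 at the reactant end of the path and a charge of -0.13 e on N3 at the transition state. For the carbon that receives the new bond the pair is a charge of 0.34 e on C8 at the reactant end of the path and a charge of 0.34 e on C8 at the transition state. In the motion across the saddle point, C8-C5 makes up 75% of the stretching of the two forming and breaking bonds in the imaginary mode, while N3-C5 makes up 25% of the stretching of the two forming and breaking bonds in the imaginary mode.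

How far has each bond come? C8-C5 stands at 41% of its change in bond order at the transition state, and N3-C5 stands at 71% of its change in bond order. At the transition state, N3-C5 is further along than C8-C5. Between the two bonds the calculation gives a synchronicity of 0.73 at the transition state. On average the two forming and breaking bonds stand at 56% of their change in bond order at the transition state. The blind forecast that the transition state would be late does not hold: the transition state is central.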